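How high is the barrier for this amine and this chloroacetamide, and how close did a blind forecast come to the calculated transition state?

Let us begin with what the forecaster had in front of it: the structures, the bonds that change, the level and the medium. It saw no number of the calculation. The reaction it saw was this one: `c1(c2ccccc2ccc1)C[N:8]([C@H](/C=C/c1ccccc1)C)C.C([CH2:4][Cl:3])(=O)NC>>CNC(=O)[CH2:4][N@+:8](C)(Cc1cccc2ccccc12)[C@@H](C)/C=C/c1ccccc1.[Cl-:3]`

The drawing shows a displacement of halide from an alkyl halide by a tertiary amine.

Look at the left side with me. N8 is a tertiary amine nitrogen bearing a methyl group, a naphthylmethyl group and a carbon that holds a methyl group and a styryl chain. C4 is a methylene carbon between the amide carbonyl and Cl3. N8-C4 forms and C4-Cl3 breaks, which leaves a positive nitrogen and a chloride ion.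

Now follow the forecaster's thinking. The forecaster reasoned that no surroundings would ease the developing charges. It thought the amide carbonyl next to C4 would help the breaking bond along. The amide hydrogen on nitrogen should also turn toward the departing chlorine and ease its growing negative charge. The forecaster argued that the large groups on N8 would help to carry the positive charge. Those groups should also resist the approach of N8 to C4. The forecaster concluded that the helping features would outweigh this resistance and give a barrier under that of the simplest cases. It expected the resistance to hold N8-C4 somewhat wide. It also reasoned that the contact to the amide hydrogen and the need to separate charge should favour a late transition state with a strongly stretched C4-Cl3 bond.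

With that reasoning on the table, we can turn to the calculation.

The energies and structures were computed with OrbMol v2, which is a neural network potential.

Counting starts at the complex of the two partners, in gas-phase electronic energy, where nothing else is named.

For these two partners the calculation arrives at a barrier of 32.8 kcal/mol. The blind forecast of 23.0 kcal/mol for the barrier proved 9.8 kcal/mol too low. A single initial conformer underlies the barrier.

Next come the bonds. GFN2-xTB provided the Wiberg bond orders and the charges.

The saddle point shows an N8-C4 distance of 2.08 Å in the transition structure. The forecast of 2.00 Å for N8-C4 lay 0.08 Å too short.

This new bond carries a bond order of 0.34 for N8-C4, and the product side has N8-C4 measuring 1.51 Å in the path's last minimum.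

Turn now to the bond to chlorine, where the reactant side has C4-Cl3 at 1.79 Å at the reactant end. The saddle point gives it a bond order of 0.51 for C4-Cl3 at the transition state. As for its length there, the computed structure has C4-Cl3 measuring 2.30 Å at the saddle. The guess of 2.42 Å for C4-Cl3 turned out 0.12 Å too long. These lengths and bond orders put the transition state earlier than the forecaster expected. The potential was built to copy ωB97M-V/def2-TZVPD.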